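Notes to self, straight from the drawing: `CCOC1=[CH:7][C@@H:10]2[N:9]=[N:3][C@@:1]1(C)[N:4]=[N:2]2>>CCOc1[c:1](C)[n:3][n:9][cH:10][cH:7]1.[N:2]#[N:4]`. C1 carries a methyl group and stands next to the ring carbon that holds the ethoxy group; C10 carries a hydrogen and stands next to C7, the alkene carbon that holds a hydrogen. As drawn, from left to right, this step is a retro-Diels-Alder loss of dinitrogen from the bicyclic adduct of an azine and an alkyne.

The reactant is a bicycle of eight ring atoms: three bridges of two atoms each span the two bridgeheads. C1 and C10 are those bridgeheads, and both are stereocentres as drawn. One bridge is the alkene with the ethoxy group, one holds N3 and N9, and one holds N4 and N2, the last two bridges each drawn with a nitrogen-nitrogen double bond.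

The product side has two molecules. One is a pyridazine, a six-membered ring with two adjacent nitrogens, and the other is dinitrogen, made of N2 and N4. Gone on that side are C1-N4 and N2-C10, the two bonds that tie the N4-N2 bridge to the bridgeheads. No pair of atoms is newly joined: every bond in the two products already links the same atoms in the reactant. N4-N2 is the triple bond of dinitrogen on the product side. C1-N3, C10-N9 and C10-C7, each drawn single in the reactant, gain double-bond character in the new ring.

Geometries, harmonic frequencies and energies are all computed at B3LYP-D3(BJ)/def2-SVP in the gas phase; both reaction energies are differences between the separate, relaxed molecules of the two sides, product side less reactant side; the class is one in which one molecule becomes two; 298.15 K, every species an ideal gas at 1 atm. A correction of -13.2 kcal/mol leads from this step's reaction energy of -62.1 kcal/mol in electronic energy to -75.3 kcal/mol in free energy. The entropy term alone comes to -12.4 kcal/mol: two molecules move and turn freely where one did, and what was vibration is now free motion; beside the entropy term stands -0.8 kcal/mol of zero-point energy and thermal enthalpy. Over 8,144 computed steps of every class in which one molecule becomes two (up to 24 non-hydrogen atoms), the corrections have their median at -15.1 kcal/mol; -17.1 kcal/mol to -13.3 kcal/mol holds four in five; a step of an unknown class can go by this: take 15.1 kcal/mol off its electronic reaction energy, give or take 2.0 kcal/mol. The margin is too narrow for some kinds of splitting, though, which take off about 18 kcal/mol. -13.4 kcal/mol is the median correction of 44 counted steps of this one class; four in five of them lie from -14.2 kcal/mol to -13.1 kcal/mol; this step's own correction lies inside that range. To estimate the reaction energy in free energy of a further step of this class, take 13.4 kcal/mol off its electronic reaction energy and allow 0.8 kcal/mol, as far as that range reaches from the median; it is the correction's spread that the margin measures: how accurate the reaction energy is at this level is another matter. The coarser rule, worked on this step, gives -77.2 kcal/mol where the calculation has -75.3 kcal/mol: 1.9 kcal/mol apart, inside the coarser rule's margin of 2.0 kcal/mol. By the class's median, -62.1 kcal/mol less 13.4 kcal/mol, the estimate for this step is -75.5 kcal/mol: a gap of 0.2 kcal/mol to the computed -75.3 kcal/mol, inside the class's margin of 0.8 kcal/mol; of the two the class's rule lands nearer.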